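Where along its path does the saddle point of this step lie, and does the step go with the others of its class?

Let us begin with the drawing and read off what sits on the reacting atoms: `COC(=O)[C:8]1=[C:3](c2cccc(Cl)c2)[CH2:7][N:6]=[N:5][CH2:4]1>>COC(=O)[C:8]([C:3](c1cccc(Cl)c1)=[CH2:7])=[CH2:4].[N:6]#[N:5]`.

As drawn, from left to right, this step is a retro-Diels-Alder loss of dinitrogen from a 3,6-dihydropyridazine to a diene.

Take the left-hand molecule. It is a six-membered ring of four carbons and two nitrogens, and walking round it you meet C8, C3, C7, N6, N5 and C4, with C4 joined back to C8. The ring holds two double bonds, C8-C3 and N5-N6. C8 carries the methyl ester group, attached through its carbonyl carbon. C3 carries a phenyl ring with a chlorine atom meta to the point of attachment. C7 and C4 are methylene carbons, each with two hydrogens and its two ring bonds. N6 and N5 carry no substituent at all; each is bonded only to the other nitrogen and to one methylene carbon. Read along the ring, then, C7 stands next to the carbon with the chlorophenyl ring, and C4 stands next to the carbon with the ester group.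

Now the right-hand side. There are two molecules: a chain of four carbons, C7, C3, C8 and C4, with methylene ends at C7 and C4, and dinitrogen, made of N5 and N6. Comparing the two sides gives the account of the bonds. C7-N6 breaks and C4-N5 breaks, and these are the two bonds that are lost. Between atoms that were not already neighbours, nothing new is joined. The remaining changes lie in bonds that are already there: C7-C3 rises to a double bond, C8-C4 rises to a double bond, C3-C8 drops to a single bond, and N5-N6 rises to a triple bond. The ester group stays on C8 and the chlorophenyl ring stays on C3, now in the middle of the diene, side by side on its two inner carbons.

The question is then how far the two breaking bonds, C7-N6 and C4-N5, have come at the saddle point, and where that stands among steps of the same class.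

How far a bond has come means the share that it has made of its change in Wiberg bond order between the path's two ends; energies are electronic, at B3LYP-D3(BJ)/def2-SVP, in the gas phase, counted from the minimum at the reactant end of the path.

The step has a barrier of 10.0 kcal/mol and a reaction energy of -32.0 kcal/mol.

The saddle point in numbers: C7-N6 1.95 Å (bond order 0.51) and C4-N5 1.73 Å (bond order 0.65).

There the two breaking bonds have come 39% of their way on the mean; in its class, 274 steps computed alike, the median is 38% and eight of ten lie between 35% and 41%: this step lies inside that span.

Up to a reaction energy of -31.5 kcal/mol, their median, these steps make up the more downhill half, with saddle points at a median of 38%; the other half at 39%: within a point of each other: in this class the two halves do not part; this step is of the more downhill half.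

Beside two other classes computed alike, from the most downhill on, each with its median reaction energy and the median of how far the bonds have come at its saddle points: this step's class, 274 steps: -31.5 kcal/mol, 38%; a rearrangement of an isocyanide to a nitrile, 195 steps: -19.3 kcal/mol, 61%; a loss of carbon dioxide from a 1,3,4-oxathiazol-2-one to a nitrile sulfide, 44 steps: +8.6 kcal/mol, 62%.

Eight of ten or more of the steps of this step's class keep within 3 points of its median; allow for as much on a next step of the class. With the geometries unchanged, a better level, ωB97M-V/def2-TZVP, gives this step a reaction energy of -37.6 kcal/mol. At ωB97M-V/def2-TZVP the median reaction energy for this step's class would be about -36 kcal/mol in place of -31.5 kcal/mol. At ωB97M-V/def2-TZVP the median reaction energy for the loss of carbon dioxide from a 1,3,4-oxathiazol-2-one to a nitrile sulfide would be about +18 kcal/mol in place of +8.6 kcal/mol.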